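`c1ccc([C:3]#[N+:7][CH2-:9])cc1.Fc1ccc([C:6]#[CH:4])cc1`

Both reactions start from `c1ccc([C:3]#[N+:7][CH2-:9])cc1`, and in both this molecule meets a terminal alkyne that carries a ring on its inner carbon, C6. The 4-fluorophenyl member runs as `c1ccc([C:3]#[N+:7][CH2-:9])cc1.Fc1ccc([C:6]#[CH:4])cc1>>Fc1ccc([C:6]2=[CH:4][CH2:9][N:7]=[C:3]2c2ccccc2)cc1`. In each reaction two bonds form: C3-C6 joins the carbon carrying the phenyl ring to the inner alkyne carbon, and C9-C4 joins the methylene end to the terminal alkyne carbon. The product holds a five-membered ring with one nitrogen atom. In it C6 and C4 are joined by a double bond, as are C3 and N7.

The one change is the group on C6: `Fc1ccc([C:6]#[CH:4])cc1` bears 4-fluorophenyl there, and `c1cncc([C:6]#[CH:4])c1` bears 3-pyridyl. The varied group sits directly on an atom that gains a bond. What does this exchange do to the barrier? What happens at the transition state to the new bond at C6, and to the new bond at the other alkyne carbon? Do the atoms of the unchanged molecule carry the same charges in both members?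

What follows is electronic energy at ωB97M-V/def2-TZVP on geometries from B3LYP-D3(BJ)/def2-SVP in the gas phase, with each barrier counted from the separated molecules, wherever nothing else is named. In the calculation, from the 4-fluorophenyl member to the 3-pyridyl member the barrier in electronic energy above the separated molecules at ωB97M-V/def2-TZVP//B3LYP-D3(BJ)/def2-SVP in the gas phase goes up by 1.1 kcal/mol, from 6.5 kcal/mol to 7.6 kcal/mol. For comparison, the barrier in electronic energy above the separated molecules at B3LYP-D3(BJ)/def2-SVP in the gas phase for the 4-fluorophenyl member, 3.2 kcal/mol, and that for the 3-pyridyl member, 2.7 kcal/mol, are about the same.

The two transition states come next. By bond order is meant the Wiberg bond order in the IAO basis, by charge the IAO charge, at B3LYP-D3(BJ)/def2-SVP. Along the path, the transition state is early in both members. The varied group stands on C6, and the bond to ask about at that atom is C3-C6. How far has it come? The same question goes to C9-C4 at the other alkyne carbon, and the charges on C6 and C4 belong beside them. The two members are about the same in the share of its change in bond order that C3-C6 has made, the share of its change in bond order that C9-C4 has made, the charge on C6 and the charge on C4, all at the transition state.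

Where does the step end? The new ring closes in both members, and the reaction energy in electronic energy between the separate, relaxed molecules of the two sides at ωB97M-V/def2-TZVP//B3LYP-D3(BJ)/def2-SVP in the gas phase for the 4-fluorophenyl member, -95.0 kcal/mol, and that for the 3-pyridyl member, -95.4 kcal/mol, are about the same.

That leaves the atoms of the unchanged molecule, starting at the methylene end. The transition states place -0.25 e on C9 at the transition state of the 4-fluorophenyl member and -0.27 e on C9 at the transition state of the 3-pyridyl member. At the carbon that joins C6, the charge on C3 at the transition state of the 3-pyridyl member, 0.11 e, is more positive than that at the transition state of the 4-fluorophenyl member, 0.04 e. How does the barrier go with the charge on C3 at the transition state?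

In this pair the lower barrier in electronic energy above the separated molecules at ωB97M-V/def2-TZVP//B3LYP-D3(BJ)/def2-SVP in the gas phase goes with the less positive charge on C3 at the transition state.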